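As drawn in `O=[C:2](O)[CH3:1].C[NH:3]C>>C[N:3](C)[C:2](=O)O.[CH4:1]`, the carboxyl carbon C2 of acetic acid bears a methyl group, whose carbon is C1, a doubly bonded oxygen and a hydroxyl group, and the nitrogen N3 of dimethylamine bears two methyl groups and the hydrogen H3. The bonds that change in this step: a carbon-hydrogen bond forms, a carbon-nitrogen bond forms, a carbon-carbon bond breaks and a hydrogen-nitrogen bond breaks; the members of its class, steps that start from two molecules, drawn from a public data set and recomputed here, share this pattern. The class takes in which changing bonds share an atom and leaves out all else in a structure; in size the members go up to 10 non-hydrogen atoms. Acetic acid is a carboxylic acid, dimethylamine a secondary amine; both are neutral as drawn, and neither holds a ring. On the amine side, N3-H3 breaks and H3-C1 forms, which carries H3 from the nitrogen to the methyl carbon. On the acid side, C1-C2 breaks and N3-C2 forms, which detaches the methyl group from the carboxyl carbon and joins the nitrogen there. C1, C2, N3 and H3 are the reacting atoms, each of them in two of the changing bonds, and at the saddle point they form a ring of four atoms. What is new in the products is methane, where C1 now bears four hydrogens, the former H3 among them, and dimethylcarbamic acid, where C2 now bears N3 with its two methyl groups beside the doubly bonded oxygen and the hydroxyl group. The geometries come from B3LYP-D3(BJ)/def2-SVP; the barriers, electronic energies in the gas phase, count from the separated molecules. The barrier of this step: 68.9 kcal/mol at M06-2X/def2-TZVP; 69.6 kcal/mol at ωB97M-V/def2-TZVP; the move, +0.7 kcal/mol. The class's own record, 90 steps computed alike: a median move of +0.6 kcal/mol, eight of ten from +0.1 kcal/mol to +1.1 kcal/mol: this step lies inside that span. For a next step computed alike expect the barrier at ωB97M-V/def2-TZVP within 0.5 kcal/mol of its barrier at M06-2X/def2-TZVP plus the class's median: it held in eight of ten or more of these steps. If nothing is added, this step's barrier at M06-2X/def2-TZVP is 0.7 kcal/mol off the one at ωB97M-V/def2-TZVP; the class's median added gives a sum of 69.5 kcal/mol, 0.1 kcal/mol away: within the allowance. The 90 steps counted include this step.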